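Notes to self on `C[C:5](=[O:2])[N:7](N)[CH2:1]O>>C/[C:5]([O:2][CH2:1]O)=[N:7]\N`. Start with what sits where in `C[C:5](=[O:2])[N:7](N)[CH2:1]O`. N7 carries three things: the acetyl carbon C5, an amino group, and the methylene carbon C1. C1 in turn carries a hydroxyl group. C5 bears a methyl group and is doubly bonded to O2. In `C/[C:5]([O:2][CH2:1]O)=[N:7]\N` the hydroxymethyl group has moved from nitrogen to oxygen. So C1-N7 breaks and C1-O2 forms. As drawn, C5-O2 drops to a single bond and N7-C5 rises to a double bond. The reacting atoms C1, N7, C5 and O2 make a ring of four atoms at the transition state.

What would one expect from the structures alone? The forecaster reasoned that a four-centre shift of an alkyl carbon across an amide should be costly. It thought that poor overlap at C1 would add to the price. The forecaster argued that the hydroxyl group on C1 could feed electron density into the migrating carbon as it leaves nitrogen, and it expected this to take something off the barrier. The forecaster also held that the amino group on N7 should make the nitrogen easier to release. The forecaster concluded that the old bond to nitrogen would stretch a great deal while the new bond to oxygen would close only afterwards. It pictured a nearly detached, cation-like carbon in between, so it expected the path to run in two stages over one transition state. The forecaster judged that the product would be the less stable side, and it expected a late transition state on that ground.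

Now walk the path. Conventions before any number: what follows is electronic energy at B3LYP-D3(BJ)/def2-SVP in the gas phase wherever nothing else is named, with each barrier counted from the minimum at the reactant end of the path. Also, bond orders are Wiberg bond orders in the IAO basis.

The thing to look at near the start is where C1 stands relative to its two partners. The calculation gives the following for the molecule there: 1% into the stretch of the path in which the bonds change, the electronic energy at B3LYP-D3(BJ)/def2-SVP in the gas phase stands at 9.7 kcal/mol above the minimum at the reactant end of the path; C1-O2 is 2.55 Å long (bond order 0.01), C1-N7 is 1.60 Å long (0.85).

Next question: how high is the top, and where does it lie? The calculation puts a barrier of 61.5 kcal/mol in electronic energy above the minimum at the reactant end of the path at B3LYP-D3(BJ)/def2-SVP in the gas phase on this shift. Single points on the same geometries give a barrier of 65.2 kcal/mol in electronic energy above the minimum at the reactant end of the path at ωB97M-V/def2-TZVP//B3LYP-D3(BJ)/def2-SVP in the gas phase. On the height, the blind forecast of 47.0 kcal/mol for the barrier in electronic energy above the minimum at the reactant end of the path at B3LYP-D3(BJ)/def2-SVP in the gas phase came out 14.5 kcal/mol too low. As for location, the transition state lies at 67% of the stretch of the path in which the bonds change. On that placement, the blind forecast that the transition state would be late does not hold: judged by how far the bond changes have come, the transition state is central.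

Which bond carries the change at the top? According to the calculation, at the transition state, C1-O2 is less advanced than C1-N7. The midpoints of the two bonds say where each one turns over: C1-N7 is half changed at 43% of the stretch of the path in which the bonds change, and C1-O2 is half changed at 73% of that stretch. On the sequence, the blind forecast that C1-N7 would change before C1-O2 along the path holds: along the path C1-N7 changes before C1-O2. On the profile of the path, the forecast that the path would run in two stages does not hold: the path runs in one stage.

Finally, look just past the top, where the interest is in what C1 holds on each side. There the calculation finds that 74% into the stretch of the path in which the bonds change, the electronic energy at B3LYP-D3(BJ)/def2-SVP in the gas phase stands at 58.9 kcal/mol above the minimum at the reactant end of the path; C1-O2 is 1.97 Å long (bond order 0.49), C1-N7 is 2.41 Å long (0.15).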